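`C[C:9](C#N)=[N+:2]=[N-:6].CS(=O)(=O)[C:4]#[N:3]`

The bonds to be made, C9-C4 and N6-N3, and the bonds whose order is reduced, C9-N2 and C4-N3, can be read from the reaction as drawn: `C[C:9](C#N)=[N+:2]=[N-:6].CS(=O)(=O)[C:4]#[N:3]>>CS(=O)(=O)[C:4]1=[N:3][N:6]=[N:2][C@:9]1(C)C#N`. As drawn, from left to right, this step is a 1,3-dipolar cycloaddition of a diazo compound to a nitrile.

The diazo compound `C[C:9](C#N)=[N+:2]=[N-:6]` carries its reacting atoms in a chain of three: C9, N2 and N6. C9 is a carbon with two substituents, a methyl group and a cyano group, and it is doubly bonded to N2. N2 bears the formal positive charge, and N6, the terminal nitrogen, bears the formal negative charge. The partner `CS(=O)(=O)[C:4]#[N:3]` is methanesulfonyl cyanide. Its nitrile carbon C4 bears the methylsulfonyl group through a carbon-sulfur bond and is triply bonded to N3, which has no other neighbour. Each molecule holds a nitrile group: the cyano group on C9 passes through the step unchanged, and the one that reacts is the triple bond between C4 and N3.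

The new bond C9-C4 joins the two carbons, and the new bond N6-N3 joins the two terminal nitrogens. C9-N2 drops to a single bond, and C4-N3 drops from a triple to a double bond. The link between N2 and N6 is drawn double on both sides of the arrow, and the formal charges on N2 and N6 are absent from the product. No bond breaks as drawn: every pair of atoms joined in the reactants remains joined.

The product `C[C@:9]1(C#N)[N:2]=[N:6][N:3]=[C:4]1S(C)(=O)=O` is a neutral five-membered ring of C9, N2, N6, N3 and C4, with three nitrogens in a row. C9 now bears the methyl group, the cyano group, N2 and C4, and it is drawn as a stereocentre. C4 keeps the methylsulfonyl group and holds the double bond to N3.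

On geometries from B3LYP-D3(BJ)/def2-SVP throughout: electronic energies in the gas phase, with barriers from the separated molecules. At B3LYP/def2-SVP this step's barrier is 13.9 kcal/mol, at B3LYP-D3(BJ)/def2-SVP 5.2 kcal/mol: a move by -8.7 kcal/mol. Among the 44 steps of its class computed alike the median move is -6.6 kcal/mol; between -8.7 kcal/mol and -5.2 kcal/mol lie eight of ten: this step lies at the lower edge of that span. In eight of ten or more of these steps the class's median, added to the barrier at B3LYP/def2-SVP, gave the barrier at B3LYP-D3(BJ)/def2-SVP to within 2.1 kcal/mol: on a next step of the class computed alike allow for that much. For this step the sum is 7.3 kcal/mol and the barrier at B3LYP-D3(BJ)/def2-SVP 5.2 kcal/mol: 2.1 kcal/mol apart, within the allowance; taken as it is, the barrier at B3LYP/def2-SVP misses that at B3LYP-D3(BJ)/def2-SVP by 8.7 kcal/mol; this step is one of the 44 steps counted.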